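`C[C:8]#[CH:3].C1CCC([S:7][OH:9])C1>>C[C:8](=[CH2:3])[S@:7](C1CCCC1)=[O:9]`

`C[C:8]#[CH:3].c1cncc([S:7][OH:9])c1>>C[C:8](=[CH2:3])[S@@:7](c1cccnc1)=[O:9]`

Read from left to right, both reactions drawn here are of one class: each is a syn addition of a sulfenic acid to an alkyne over five centres, giving the vinyl sulfoxide.

The cyclopentyl member and the 3-pyridyl member start from the same alkyne, propyne. Its two alkyne carbons are C3, the terminal carbon with its own hydrogen, and C8, which carries the methyl group. The other partner in each is a sulfenic acid: sulfur S7 is bound to oxygen O9, and O9 is bound to hydrogen H9. The drawn changes are the same in both members. O9-H9 breaks, H9 lands on C3 in the new bond C3-H9, and S7 joins the alkyne in the new bond C8-S7. C3-C8 is drawn triple in the alkyne and double in the product. The sulfur-oxygen bond is drawn single in the acid and double in the product.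

The one group that differs sits directly on S7, an atom that gains a bond. In the cyclopentyl member it is a saturated ring of five carbons. In the 3-pyridyl member it is a ring of five carbons and one nitrogen, with alternating double bonds. The ring carbon that carries the sulfur is separated from that nitrogen by one further ring carbon. Each product is a vinyl sulfoxide: C8 carries the methyl group and the sulfur, C3 is a methylene end, and the sulfur keeps its oxygen and the varied group.

All barriers here are electronic energies in the gas phase; the two barriers have one kind of zero: the separated molecules; no structure is optimised anew for either level: the geometries are those of B3LYP-D3(BJ)/def2-SVP; which barrier is the lower is said only for gaps over 1.0 kcal/mol.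

At B3LYP-D3(BJ)/def2-SVP one finds a barrier of 7.5 kcal/mol for the cyclopentyl member and of 7.0 kcal/mol for the 3-pyridyl member; with 0.5 kcal/mol between the two, the barriers are too close to call.

The cyclopentyl member's barrier stands at 9.3 kcal/mol and the 3-pyridyl member's at 8.2 kcal/mol at B3LYP-D3(BJ)/def2-TZVP, a gap of 1.1 kcal/mol with the 3-pyridyl member as the lower.

Going from B3LYP-D3(BJ)/def2-SVP to B3LYP-D3(BJ)/def2-TZVP, the barrier of the cyclopentyl member moves by +1.8 kcal/mol, that of the 3-pyridyl member by +1.2 kcal/mol: the gap (the 3-pyridyl member's barrier less the cyclopentyl member's) goes from -0.5 kcal/mol to -1.1 kcal/mol and so moves by 0.6 kcal/mol.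

Taking the counted pairs of the class together, 212 pairs of 169 reactions, a single barrier moves by a median of 1.8 kcal/mol, the gap of a pair by a median of 0.3 kcal/mol, signs left aside; eight of ten gaps keep within 0.6 kcal/mol; 99 of the pairs have a gap that is called at B3LYP-D3(BJ)/def2-SVP: at B3LYP-D3(BJ)/def2-TZVP the order is kept in 86 of these, turned round in none and too close to call in 13; this pair is one of those counted.

Turning to a further pair of the class, take the gap at B3LYP-D3(BJ)/def2-SVP as the estimate of the gap at B3LYP-D3(BJ)/def2-TZVP, usually to within 0.6 kcal/mol; against a gap's 0.3 kcal/mol, a barrier's own median move is 1.8 kcal/mol: twice as much or more; what is counted is how the change of level carries through a pair, not the error of either level.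

The gap of this pair moves by 0.6 kcal/mol, which lies within the 0.6 kcal/mol of eight in ten; too close to call at B3LYP-D3(BJ)/def2-SVP, the pair's order is called at B3LYP-D3(BJ)/def2-TZVP: the 3-pyridyl member has the lower barrier.

How often such an estimate holds was counted on some computed cases of the class; for further cases it may hold less often.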